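`C1C[C:7](=[CH2:1])[C:2]1=[CH2:8].FC[CH:9]=[O:5]`

I start with the ring of the reacting atoms at the saddle point: six atoms, C1, C7, C2, C8, C9 and O5. The step as drawn is `C1C[C:7](=[CH2:1])[C:2]1=[CH2:8].FC[CH:9]=[O:5]>>FC[C@H:9]1[CH2:8][C:2]2=[C:7](CC2)[CH2:1][O:5]1`. As drawn, from left to right, this step is a hetero-Diels-Alder reaction of a diene with a heterodienophile. Now I read the drawing. The diene has its methylene ends, C1 and C8, on C7 and C2, and those two carbons are neighbours in a ring of four atoms. The heterodienophile brings C9 and O5, joined by a double bond, with a fluoromethyl group on C9. Two bonds form. C8-C9 forms. C1-O5 forms. C2-C7 rises to a double bond. C8-C2 drops to a single bond. C7-C1 drops to a single bond. C9-O5 drops to a single bond. The product has a new ring of six atoms with O5 in it. The transition state is endo.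

The saddle point and the minima on both sides were optimised at B3LYP-D3(BJ)/def2-SVP in the gas phase. Every other level is a single point on those geometries. What is the barrier at the geometry's own level? What is the reaction energy there? What does each other level put on these two quantities, and how far does its barrier stand from the first one?

Energies are given in electronic energy at B3LYP-D3(BJ)/def2-SVP in the gas phase and a barrier is counted from the separated molecules, unless something else is named. The calculation finds a 15.0 kcal/mol barrier at B3LYP-D3(BJ)/def2-SVP in the gas phase, in electronic energy, above the separated molecules. The whole step comes with a -25.6 kcal/mol reaction energy at B3LYP-D3(BJ)/def2-SVP in the gas phase, in electronic energy, between the separate, relaxed molecules of the two sides.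

I take the levels one functional at a time, and the basis sets within each. My next stop is B3LYP-D3(BJ)/6-31G(d). Here the step has a 14.3 kcal/mol barrier at B3LYP-D3(BJ)/6-31G(d)//B3LYP-D3(BJ)/def2-SVP in the gas phase, in electronic energy, above the separated molecules. Beside it stands a -25.6 kcal/mol reaction energy at B3LYP-D3(BJ)/6-31G(d)//B3LYP-D3(BJ)/def2-SVP in the gas phase, in electronic energy, between the separate, relaxed molecules of the two sides. Set against B3LYP-D3(BJ)/def2-SVP, B3LYP-D3(BJ)/6-31G(d)//B3LYP-D3(BJ)/def2-SVP moves the barrier, counted from the separated molecules, by 0.7 kcal/mol: the two values count as about the same; both barriers are in electronic energy in the gas phase.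

Now B3LYP/6-31G(d). This one yields a 22.0 kcal/mol barrier at B3LYP/6-31G(d)//B3LYP-D3(BJ)/def2-SVP in the gas phase, in electronic energy, above the separated molecules. For the whole step I get a -20.6 kcal/mol reaction energy at B3LYP/6-31G(d)//B3LYP-D3(BJ)/def2-SVP in the gas phase, in electronic energy, between the separate, relaxed molecules of the two sides. Set against B3LYP-D3(BJ)/def2-SVP, B3LYP/6-31G(d)//B3LYP-D3(BJ)/def2-SVP raises the barrier, counted from the separated molecules, by 7.0 kcal/mol; both barriers are in electronic energy in the gas phase.

I move on to PBE0-D3(BJ)/def2-SVP. The step has a 12.7 kcal/mol barrier at PBE0-D3(BJ)/def2-SVP//B3LYP-D3(BJ)/def2-SVP in the gas phase, in electronic energy, above the separated molecules. With it comes a -34.7 kcal/mol reaction energy at PBE0-D3(BJ)/def2-SVP//B3LYP-D3(BJ)/def2-SVP in the gas phase, in electronic energy, between the separate, relaxed molecules of the two sides. Set against B3LYP-D3(BJ)/def2-SVP, PBE0-D3(BJ)/def2-SVP//B3LYP-D3(BJ)/def2-SVP lowers the barrier, counted from the separated molecules, by 2.3 kcal/mol; both barriers are in electronic energy in the gas phase.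

I keep that name and take the other basis set, PBE0-D3(BJ)/def2-TZVP. I note a 16.4 kcal/mol barrier at PBE0-D3(BJ)/def2-TZVP//B3LYP-D3(BJ)/def2-SVP in the gas phase, in electronic energy, above the separated molecules. Then I note a -29.2 kcal/mol reaction energy at PBE0-D3(BJ)/def2-TZVP//B3LYP-D3(BJ)/def2-SVP in the gas phase, in electronic energy, between the separate, relaxed molecules of the two sides. Set against B3LYP-D3(BJ)/def2-SVP, PBE0-D3(BJ)/def2-TZVP//B3LYP-D3(BJ)/def2-SVP raises the barrier, counted from the separated molecules, by 1.4 kcal/mol; both barriers are in electronic energy in the gas phase.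

One level remains, ωB97X-D/def2-TZVP. It assigns the step a 22.4 kcal/mol barrier at ωB97X-D/def2-TZVP//B3LYP-D3(BJ)/def2-SVP in the gas phase, in electronic energy, above the separated molecules. The last reaction energy is a -24.5 kcal/mol reaction energy at ωB97X-D/def2-TZVP//B3LYP-D3(BJ)/def2-SVP in the gas phase, in electronic energy, between the separate, relaxed molecules of the two sides. Set against B3LYP-D3(BJ)/def2-SVP, ωB97X-D/def2-TZVP//B3LYP-D3(BJ)/def2-SVP raises the barrier, counted from the separated molecules, by 7.4 kcal/mol; both barriers are in electronic energy in the gas phase.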